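Only the drawn structures lay before the forecaster, along with the bonds that change, the level and the medium. No number of the calculation lay before it: neither a length, nor a bond order, nor an energy. The drawn reaction is `COc1ccc(/[CH:9]=[N+:6](/C)[O-:4])cc1.FC[C:2]#[CH:7]>>COc1ccc([C@H:9]2[N:6](C)[O:4][C:2](CF)=[CH:7]2)cc1`. The step drawn here, read from left to right, is a 1,3-dipolar cycloaddition of a nitrone to an alkyne. Partner A is `COc1ccc(/[CH:9]=[N+:6](/C)[O-:4])cc1`, which bears O4, N6 and C9, and partner B is `[CH:7]#[C:2]CF`, which bears C2 and C7.

What do the drawings themselves say? In partner A, C9 carries a hydrogen and a para-methoxyphenyl ring and is double-bonded to N6. N6 carries a methyl group and a formal positive charge, and O4, bonded to N6, carries a formal negative charge. In partner B, C7 carries a hydrogen and is triple-bonded to C2, and C2 carries the fluoromethyl group. Two bonds form: C9-C7 and O4-C2. A ring of five atoms closes, with N6 bonded to O4, O4 to C2, C2 to C7, C7 to C9 and C9 to N6. C9-N6 drops to a single bond, and C7-C2 is drawn as a double bond in the product. The fluoromethyl group ends up on C2 beside O4, and the aryl ring stays on C9.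

What could be made of these drawings alone? The forecaster expected C9-C7 to be the shorter of the two new bonds at the transition state because C7 would be the accessible end and the carbon-carbon bond would form with the more polarizable end of the dipole. O4-C2 was thought to be the longer of the two because the fluoromethyl group and a weaker oxygen-carbon interaction would hold it back. The forecaster reasoned that alkynes should react more slowly than alkenes with nitrones because the linear geometry would have to be bent. From that the forecaster guessed a figure for the barrier. The forecaster expected an early transition state because both new bonds would still be long and the alkyne only partly bent.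

What kind of point has the calculation found? It locates a saddle point with a single imaginary frequency of 430i cm-1, and the path has a single stage. C9-C7 makes up 61% of the stretching of the two forming bonds in the imaginary mode, and O4-C2 makes up 39% of the stretching of the two forming bonds in the imaginary mode.

How long is the new carbon-carbon bond at that point? The closed ring has C9-C7 measuring 1.52 Å at the product end of the path. The saddle point has C9-C7 measuring 2.14 Å at the transition state, and the forecast of 2.20 Å for C9-C7 came out 0.06 Å too long, which counts as a hit.

And the new carbon-oxygen bond? The closed ring holds O4-C2 measuring 1.36 Å at the product end of the path. The optimised saddle point shows O4-C2 measuring 2.10 Å at the transition state. The forecast of 2.40 Å for O4-C2 came out 0.30 Å too long.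

The next question concerns the electrons in these bonds. Here bond orders are Wiberg bond orders in the IAO basis and charges are IAO charges, at B3LYP-D3(BJ)/def2-SVP. How far have the bonds come? The two new bonds stand at a bond order of 0.37 for C9-C7 at the transition state and a bond order of 0.32 for O4-C2. Elsewhere in the ring the saddle point shows a bond order of 1.31 for C9-N6, a bond order of 2.45 for C7-C2 and a bond order of 1.20 for N6-O4. C9-C7 has covered 37% of the way to its product bond order, and O4-C2 has covered 30% of the way to its product bond order. On average the two forming bonds stand at 34% of their change in bond order. The same structure has a synchronicity of 0.90 at the transition state. The blind forecast that the transition state would be early holds: the transition state is early.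

Energies come next. Unless the sentence names something else, read every energy as electronic energy at ωB97X-D/def2-TZVP on geometries from B3LYP-D3(BJ)/def2-SVP in the gas phase and every barrier as measured from the separated molecules.

Which pairing of frontier orbitals lies closer? Partner A has the HOMO of partner A at -5.3 eV at B3LYP-D3(BJ)/def2-SVP and the LUMO of partner A at -1.2 eV at B3LYP-D3(BJ)/def2-SVP. Partner B has the HOMO of partner B at -7.8 eV at B3LYP-D3(BJ)/def2-SVP and the LUMO of partner B at 0.1 eV at B3LYP-D3(BJ)/def2-SVP. The gap from the HOMO of partner B to the LUMO of partner A at B3LYP-D3(BJ)/def2-SVP, 6.6 eV, is larger than the gap from the HOMO of partner A to the LUMO of partner B at B3LYP-D3(BJ)/def2-SVP, 5.4 eV. And how much charge crosses between the partners? Partner A has given up 0.04 e of charge at the transition state, and partner B has taken up 0.04 e of charge at the transition state.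

What does the whole step come to, from one end to the other? For the closed ring and its two parents the calculation has a -44.9 kcal/mol reaction energy at ωB97X-D/def2-TZVP//B3LYP-D3(BJ)/def2-SVP in the gas phase, in electronic energy, between the separate, relaxed molecules of the two sides.

What does it cost to bend the partners into their places at the saddle point, and what comes back? The electronic distortion energy of partner A at B3LYP-D3(BJ)/def2-SVP in the gas phase, 16.9 kcal/mol, is larger than that of partner B, 10.6 kcal/mol. The 16.9 kcal/mol of electronic energy to distort partner A, the 10.6 kcal/mol of electronic energy to distort partner B and the electronic interaction energy of -18.8 kcal/mol between them add up to the barrier of 8.7 kcal/mol in electronic energy above the separated molecules at B3LYP-D3(BJ)/def2-SVP in the gas phase.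

How high, then, is the barrier across the levels tried? One set of structures, the saddle point and the minima on both sides as optimised at B3LYP-D3(BJ)/def2-SVP, gives a barrier in electronic energy above the separated molecules in the gas phase of 8.7 kcal/mol at B3LYP-D3(BJ)/def2-SVP, 15.2 kcal/mol at B3LYP/6-31G(d), 13.7 kcal/mol at B3LYP-D3(BJ)/def2-TZVP, 12.7 kcal/mol at M06-2X/6-311+G(d,p) and 15.7 kcal/mol at ωB97X-D/def2-TZVP. The blind forecast of 17.0 kcal/mol for the barrier in electronic energy above the separated molecules at ωB97X-D/def2-TZVP//B3LYP-D3(BJ)/def2-SVP in the gas phase came out 1.3 kcal/mol too high, which counts as a hit.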